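The bonds to make and break, named by atom label, are the ones to look for in this reaction: `C[C+]([CH:2]=[CH2:7])[C:8](C(C)(C)C)=[CH2:3]>>CC1=[C:8](C(C)(C)C)[CH2:3][CH2:7][CH+:2]1`. As drawn, from left to right, this step is a 4 pi electrocyclic ring closure of a pentadienyl cation. One bond has to be made, C7-C3. C7-C2 and C8-C3 each drop to a single bond, and these two stay in the molecule as single bonds.

Now the starting cation. It has a chain of five carbons with a methylene at each end, C7 at one end and C3 at the other. Both ends are plain methylene carbons, with no substituent on either. The middle carbon of the chain carries the formal positive charge and a methyl group, and it has no label. On one side of it stands C2, which bears one hydrogen and is double-bonded to C7. On the other side stands C8, which bears a tert-butyl group and is double-bonded to C3. That gives two alkene arms on one cationic carbon, and the two methylene ends are the atoms joined in the new bond. The methyl and the tert-butyl group take no part in the bond changes, each staying on its own carbon, and no hydrogen changes place.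

The product is a five-membered ring of carbon atoms. New in it are the C7-C3 bond, with C3 and C7 now two neighbouring methylene groups in the ring, a double bond between C8 and the methyl-bearing carbon, and the formal positive charge on C2, which keeps its one hydrogen.

On geometries from B3LYP-D3(BJ)/def2-SVP throughout: electronic energies in the gas phase, with barriers from the reactant at its lowest located minimum. This step's barrier reads 4.9 kcal/mol at B3LYP/def2-SVP and 4.6 kcal/mol at B3LYP-D3(BJ)/def2-SVP, a move by -0.3 kcal/mol. Eight of ten of the 87 steps of its class computed alike show a move between -2.3 kcal/mol and -0.2 kcal/mol, with a median of -1.2 kcal/mol: this step lies inside that span. A next step of this class computed alike: its barrier at B3LYP/def2-SVP plus the class's median, give or take 1.1 kcal/mol, is what to expect at B3LYP-D3(BJ)/def2-SVP: it held in eight of ten or more of these steps. For this step the sum is 3.7 kcal/mol and the barrier at B3LYP-D3(BJ)/def2-SVP 4.6 kcal/mol: 0.9 kcal/mol apart, within the allowance; without the median added the miss is 0.3 kcal/mol; this step is one of the 87 steps counted.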